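I start with the drawing: `C[S:4]CC1CC1.COC(=O)[CH2:1][Cl:6]>>COC(=O)[CH2:1][S@@+:4](C)CC1CC1.[Cl-:6]`. On the left I see a sulfur, S4, with two carbon neighbours. One is a methyl group. The other is a methylene group, and that methylene is joined to a three-membered carbon ring. In the second molecule C1 is a methylene carbon. It carries the chlorine Cl6 on one side and the ester group on the other. On the right S4 has three carbon neighbours and a formal positive charge, and Cl6 stands alone as chloride with a formal negative charge. So S4-C1 forms and C1-Cl6 breaks. As drawn, from left to right, this step is a bimolecular alkylation of a sulfide by an alkyl halide to a sulfonium salt.

That gives me one saddle point to think about. I write down what is open. How high is it? From which starting point do I count it? Does the height stay the same when I change the level on fixed structures? Where does the step end?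

Before I put a number on anything, I fix the terms. Unless something else is named, an energy here is an electronic energy at ωB97M-V/def2-TZVP on geometries from B3LYP-D3(BJ)/ma-def2-SVP (with p functions on hydrogen) in a conductor-like polarizable continuum model of acetonitrile, and a barrier is counted from the separated molecules; the geometries were optimised in that medium too. With that settled, I take the height of the saddle point: the step has a barrier of 18.5 kcal/mol in electronic energy above the separated molecules at ωB97M-V/def2-TZVP//B3LYP-D3(BJ)/ma-def2-SVP (with p functions on hydrogen) in a conductor-like polarizable continuum model of acetonitrile.

Now the starting point. I have two partners here. I can count from the molecules apart, or from the complex they form at the reactant end of the path. I switch to that complex now. Then I have a barrier of 21.5 kcal/mol in electronic energy above the complex of the two partners at ωB97M-V/def2-TZVP//B3LYP-D3(BJ)/ma-def2-SVP (with p functions on hydrogen) in a conductor-like polarizable continuum model of acetonitrile. How far apart do the two zeros lie on the level of the geometries? Counted from the complex of the two partners the barrier in electronic energy at B3LYP-D3(BJ)/ma-def2-SVP (with p functions on hydrogen) in a conductor-like polarizable continuum model of acetonitrile is 4.1 kcal/mol higher than counted from the separated molecules. One caution: in a basis of this size each partner borrows the other's basis functions once the two are close, which lowers the complex and the transition state by a few kcal/mol against the separated molecules (basis-set superposition).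

The next thing I vary is the level. Keeping the structures of the saddle point and of the minima on both sides as B3LYP-D3(BJ)/ma-def2-SVP (with p functions on hydrogen) gave them, the barrier in electronic energy above the separated molecules in a conductor-like polarizable continuum model of acetonitrile is 9.0 kcal/mol at B3LYP-D3(BJ)/ma-def2-SVP (with p functions on hydrogen), 18.8 kcal/mol at M06-2X/def2-TZVP, 19.3 kcal/mol at ωB97X-D/def2-TZVP and 18.5 kcal/mol at ωB97M-V/def2-TZVP.

One question is open: where does the step lead? I take the two ends of the path now. My first value is a reaction energy in electronic energy between the minima at the two ends of the path at B3LYP-D3(BJ)/ma-def2-SVP (with p functions on hydrogen) in a conductor-like polarizable continuum model of acetonitrile that comes to -6.7 kcal/mol. My second is a reaction energy in electronic energy between the minima at the two ends of the path at ωB97M-V/def2-TZVP//B3LYP-D3(BJ)/ma-def2-SVP (with p functions on hydrogen) in a conductor-like polarizable continuum model of acetonitrile that comes to -2.6 kcal/mol.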